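`C[N-:7][N+:2]#[C:6]C(F)(F)F.CNC(=O)[CH:5]=[CH2:4]`

Two bonds have to be made: C6-C4 forms and N7-C5 forms. The partners are `C[N-:7][N+:2]#[C:6]C(F)(F)F` and `CNC(=O)[CH:5]=[CH2:4]`, and the outcome is `CNC(=O)[C@@H:5]1[N:7](C)[N:2]=[C:6](C(F)(F)F)[CH2:4]1`. In the first partner C6 carries the trifluoromethyl group and is drawn with a triple bond to N2, which bears a formal positive charge. N2 is in turn bonded to N7, the nitrogen with a methyl group and a formal negative charge. In the second partner C4 is the methylene end of the alkene. C5 is the alkene carbon that holds the methylamide group.

The drawn structures fix the bookkeeping. C6-N2 drops to a double bond. C4-C5 drops to a single bond. The product contains a ring of five atoms, made up of C6, N2, N7, C5 and C4, and C5 becomes a stereocentre in it. At the transition state the reacting atoms likewise form a ring of five atoms, and the amide carbonyl group is s-trans to the reacting C4-C5 double bond.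

What the drawings leave open is put as questions. Does the path pass through an intermediate? Where on the path does the transition state lie? How long are the two new bonds near the top of the path, and how high does the energy stand there? At what point does each new bond reach the middle of its change?

Two conventions are needed for the answers. Throughout, by bond order is meant the Wiberg bond order in the IAO basis. As for the energies, energies are given in electronic energy at B3LYP-D3(BJ)/def2-SVP in the gas phase, unless something else is named, and a barrier is counted from the complex of the two partners.

On the shape of the profile, the path has a single stage.

The walk along the path starts on the reactant side, where the things to look at are the two distances between the partners and the bond orders that go with them. In the computed path, 24% into the stretch of the path in which the bonds change, the electronic energy at B3LYP-D3(BJ)/def2-SVP in the gas phase stands at 5.6 kcal/mol above the complex of the two partners; C6-C4 is 2.43 Å long (bond order 0.18), N7-C5 is 2.56 Å long (0.12).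

The next thing to locate is the saddle point itself. According to the calculation, the transition state lies at 30% of the stretch of the path in which the bonds change, and judged by how far the bond changes have come, the transition state is early.

The height of the saddle point comes out as a 5.7 kcal/mol barrier in electronic energy above the complex of the two partners at B3LYP-D3(BJ)/def2-SVP in the gas phase. A single-point energy on the same geometry yields an 8.6 kcal/mol barrier in electronic energy above the complex of the two partners at ωB97M-V/def2-TZVP//B3LYP-D3(BJ)/def2-SVP in the gas phase.

Beyond the saddle point the question is how far along the path each new bond has to travel to the middle of its change. For the carbon-carbon bond, C6-C4 reaches half of its change at 48% of the stretch of the path in which the bonds change. For the nitrogen-carbon bond, N7-C5 reaches half of its change at 60% of that stretch.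

One of these marks coincides with a point of the path, and the lengths, bond orders and energy there are worth reading in full: 48% into the stretch of the path in which the bonds change, the electronic energy at B3LYP-D3(BJ)/def2-SVP in the gas phase stands at 2.1 kcal/mol above the complex of the two partners; C6-C4 is 2.08 Å long (bond order 0.51), N7-C5 is 2.31 Å long (0.34).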